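`N#C[C:5]([CH:9]=[CH2:6])=[CH2:7].C1CC1[CH:1]=[O:3]>>N#C[C:5]1=[CH:9][CH2:6][C@H:1](C2CC2)[O:3][CH2:7]1`

`C[C:5]([CH:9]=[CH2:6])=[CH2:7].C1CC1[CH:1]=[O:3]>>C[C:5]1=[CH:9][CH2:6][C@H:1](C2CC2)[O:3][CH2:7]1`

Each of the two reactions drawn here, read from left to right, is a hetero-Diels-Alder reaction of a diene with a heterodienophile.

The single change: the cyano member has a cyano group on C5, and the methyl member has a methyl group there. Everything else in the two drawings is the same. In each member the four-carbon diene runs C7, C5, C9, C6, with methylene ends at C7 and C6 and one hydrogen on C9. The partner in both is cyclopropanecarbaldehyde: C1 is the aldehyde carbon and carries the cyclopropyl ring, and O3 is the aldehyde oxygen. Two bonds form, C6-C1 and C7-O3. C1-O3 drops to a single bond. C6-C9 drops to a single bond. C5-C7 drops to a single bond. C9-C5 rises to a double bond. The changed group stands on C5, an inner carbon of the diene. C5 is in neither new bond, and it is directly bonded to C7, the carbon that picks up O3. Each product is a six-membered ring of C5, C9, C6, C1, O3 and C7, with one ring oxygen. The ring double bond lies between C5 and C9, the changed group stays on C5, and the cyclopropyl ring stays on C1, which is drawn as a single stereocentre.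

Which barrier is the lower is said only for gaps over 1.0 kcal/mol; both kinds of energy are asked on one set of geometries, optimised at B3LYP-D3(BJ)/def2-SVP, with the harmonic frequencies from there; the zero of both barriers is the separated molecules; every barrier below is computed at B3LYP-D3(BJ)/def2-SVP in the gas phase; a free energy here means 298.15 K and an ideal gas at 1 atm for every molecule; the free energy, unlike the electronic energy, counts that two separate molecules give up free motion to reach one saddle point.

For the cyano member the barrier in electronic energy is 21.9 kcal/mol, for the methyl member it is 25.4 kcal/mol: the two lie 3.5 kcal/mol apart, and the cyano member has the lower barrier.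

In free energy, the cyano member has a barrier of 36.9 kcal/mol and the methyl member one of 39.4 kcal/mol: the cyano member has the lower one, by 2.5 kcal/mol.

The cyano member's barrier moves by +15.0 kcal/mol from electronic energy to free energy, the methyl member's by +14.0 kcal/mol; taken as the methyl member's barrier less the cyano member's, the gap is +3.5 kcal/mol in electronic energy and +2.5 kcal/mol in free energy, a move of 1.0 kcal/mol.

Over 509 counted pairs, made of 516 reactions of this class, a single barrier moves by a median of 15.2 kcal/mol, the gap of a pair by a median of 0.4 kcal/mol, signs left aside; eight of ten gaps keep within 0.7 kcal/mol; of the 357 pairs whose gap is called in electronic energy, the order is kept in free energy by 325, turned round by none and too close to call for 32; this pair is among those counted.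

As for a further pair of this class, take the gap in electronic energy as the estimate of the gap in free energy, usually to within 0.7 kcal/mol; the barriers themselves move at least twice as far: 15.2 kcal/mol in the median against 0.4 kcal/mol; none of these numbers says how accurate the harmonic treatment is.

This pair's own move of the gap, 1.0 kcal/mol, lies beyond the 0.7 kcal/mol of eight in ten; and the order stands: the lower barrier is the cyano member's in electronic energy and in free energy.

How often such an estimate holds was counted on some computed cases of the class; for further cases it may hold less often.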